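`C[c:3]1o[c:5](N)[cH:6][c:4]1C`

The bonds to be made and broken among C3, C4, C5 and C6 are read from the drawing `C[c:3]1o[c:5](N)[cH:6][c:4]1C>>C[C:3]12O[C:5]1(N)[CH:6]=[C:4]2C`. Sorted by what happens to the bonds, this step stands with steps that start from one molecule, from a public data set, recomputed at one level, in which likewise a carbon-carbon bond forms, an aromatic carbon-carbon bond becomes a double bond, two aromatic carbon-carbon bonds become single bonds and two aromatic carbon-oxygen bonds become single bonds. Membership goes by the changing bonds and by which of them share an atom, not by what else the molecule bears; the largest member has 10 non-hydrogen atoms. C3-C5 is the one bond that has to be made, and the drawing shows no bond that breaks outright. The reactant is a furan, a single five-membered aromatic ring in which the ring oxygen stands between C3 and C5, while the carbon path from C3 to C5 runs through C4 and C6. C3 and C4 each bear a methyl group, C5 bears an amino group, and C6 bears a hydrogen. C3-C5 forms across the ring, joining the two carbons that carry the oxygen. C5-C6 drops to a single bond, C3-C4 drops to a single bond, and C4-C6 rises to a double bond. The product is a bicycle: a three-membered ring of C3, the oxygen and C5 shares the new bond with a four-membered ring of C3, C5, C6 and C4. C3 now holds its methyl group and C5 its amino group at the two shared ring atoms, and C4, with its methyl group, and C6, with its hydrogen, are the ends of the double bond. In this class one molecule passes through the saddle point; level, geometries and harmonic frequencies: B3LYP-D3(BJ)/def2-SVP, gas phase; both barriers count from the minimum at the reactant end of the path. The zero-point energy is the vibrational energy left at absolute zero; the saddle point's share less the starting point's is added to the electronic barrier. With zero-point energy the barrier of this step reads 85.2 kcal/mol, in electronic energy 88.1 kcal/mol: they differ by the correction, -2.9 kcal/mol. Over 57 counted steps of the class: a median correction of -2.8 kcal/mol, -3.2 kcal/mol to -2.1 kcal/mol for four in five; this step's correction lies inside that range. A margin of 0.7 kcal/mol around the electronic barrier less 2.8 kcal/mol took in at least four in five of these steps: keep it for a further step. On this step the rule predicts 85.3 kcal/mol, the calculation finds 85.2 kcal/mol, 0.1 kcal/mol away, inside the margin.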